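The groups on and next to the reacting atoms can be read from the drawing: `CC(=O)[N-:4][N+:8](C)=[CH2:6].C[C:1]#[C:7]Br>>CC(=O)[N:4]1[N:8](C)[CH2:6][C:1](C)=[C:7]1Br`. The step drawn here, read from left to right, is a 1,3-dipolar cycloaddition of an azomethine imine to an alkyne.

In the azomethine imine `[CH2:6]=[N+:8](C)[N-:4]C(C)=O`, N4 carries the formal negative charge and an acetyl group, whose carbonyl carbon is bonded directly to it. Its neighbour N8 carries the formal positive charge and a methyl group, and a double bond joins N8 to C6, a methylene end with two hydrogens. In the alkyne `C[C:1]#[C:7]Br`, C1 bears a methyl group and C7 bears a bromine atom. Two bonds form between the molecules: C6-C1 joins the methylene end to the methyl-bearing alkyne carbon, and N4-C7 joins the acetyl-bearing nitrogen to the bromine-bearing carbon. C6-N8 drops to a single bond. The product `CC(=O)[N:4]1[C:7](Br)=[C:1](C)[CH2:6][N:8]1C` is a five-membered ring with the atom sequence N4, N8, C6, C1, C7, and both of its ring nitrogens are formally neutral. C1-C7, a triple bond in the alkyne, is the double bond of this ring.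

No structure was relaxed in a solvent model: each such model acts on the gas-phase geometries as they are; barriers are heights above the separated molecules; all barriers rest on electronic energies from B3LYP-D3(BJ)/def2-SVP. This step's barrier stands at 8.6 kcal/mol in the gas phase and at 10.4 kcal/mol in a conductor-like polarizable continuum model of acetonitrile; that makes a shift of +1.8 kcal/mol. Across the 187 steps counted in this class, the same change of medium shifts the barrier by +3.1 kcal/mol in the median, and by +1.7 kcal/mol to +5.7 kcal/mol in eight of ten; this step is one of the counted; it lies within that span. For a further step that belongs to this class, the barrier in the conductor-like model of acetonitrile is estimated as the one in the gas phase plus 3.1 kcal/mol; the margin that goes with the estimate is 2.6 kcal/mol (so far does the span reach from its median); such a margin leaves the continuum model's own error aside; with 2.6 kcal/mol of margin on 3.1 kcal/mol, eight cases of ten share the sign of the shift, while its size runs from +1.7 kcal/mol to +5.7 kcal/mol. For the step at hand, 8.6 kcal/mol plus 3.1 kcal/mol gives 11.7 kcal/mol; the calculation in the conductor-like model of acetonitrile gives 10.4 kcal/mol; the two lie 1.3 kcal/mol apart, inside the margin; had nothing been added, 1.8 kcal/mol would lie between the two.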